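Start with what is on the page: `[CH:2]#[N+:9][NH-:7].[CH2:6]=[O:5]>>[CH:2]1=[N:9][NH:7][CH2:6][O:5]1`. On the left, C2 carries one hydrogen and is tied to N9 by a triple bond. N9 bears the formal positive charge and has no hydrogen; it sits in the middle of a three-atom chain, joined to C2 on one side and to N7 on the other. N7 carries one hydrogen and the formal negative charge. The other molecule is a bare carbonyl group: C6 is a methylene end with two hydrogens, and O5 has nothing on it but its double bond to C6. So every group on the four atoms that take new bonds is a plain hydrogen or nothing at all.

Reading across the arrow, C2-O5 forms and N7-C6 forms, so two new bonds close a ring of five atoms: C2, N9, N7, C6 and O5. O5-C6 is drawn double on the left and single on the right. C2-N9 is drawn triple on the left and double on the right. N9-N7 is drawn single on both sides. The drawn ring carries no formal charges, and C2, N7 and C6 all keep their hydrogens.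

As drawn, from left to right, this step is a 1,3-dipolar cycloaddition of a nitrile imine to a carbonyl group.

The drawing stops there, and the rest needs numbers. For those, what follows is electronic energy at B3LYP-D3(BJ)/def2-SVP in the gas phase wherever nothing else is named, with each barrier counted from the complex of the two partners. By bond order is meant the Wiberg bond order in the IAO basis, by charge the IAO charge.

Take the distances C2-O5 and N7-C6: at 26% of the stretch of the path in which the bonds change the electronic energy at B3LYP-D3(BJ)/def2-SVP in the gas phase is 7.0 kcal/mol above the complex of the two partners, with C2-O5 at 2.30 Å (bond order 0.12), N7-C6 at 2.28 Å (0.21).

Where does the transition state lie? The transition state lies at 41% of the stretch of the path in which the bonds change, and judged by how far the bond changes have come, the transition state is early.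

How high does that point stand? The calculation gives a barrier of 8.9 kcal/mol in electronic energy above the complex of the two partners at B3LYP-D3(BJ)/def2-SVP in the gas phase. Next to it stands a barrier of 9.2 kcal/mol in electronic energy above the complex of the two partners at ωB97M-V/def2-TZVP//B3LYP-D3(BJ)/def2-SVP in the gas phase. The path runs in one stage.

And what do C2-O5 and N7-C6 look like on the product side of the transition state? At 96% of the stretch of the path in which the bonds change the electronic energy at B3LYP-D3(BJ)/def2-SVP in the gas phase is 39.8 kcal/mol below the complex of the two partners, with C2-O5 at 1.49 Å (bond order 0.95), N7-C6 at 1.59 Å (0.93). The point at 96% of that stretch is not the path's end: its energy stands 8.1 kcal/mol above the minimum at the product end of the path. The step comes with a reaction energy of -47.9 kcal/mol in electronic energy between the minima at the two ends of the path at B3LYP-D3(BJ)/def2-SVP in the gas phase.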